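Notes to self on this one. Start at the reactant end, with the structures as drawn: `C/[N:1]=[N+:6](\C)[N-:4]C(=O)C(F)(F)F.C[C:7]#[CH:5]>>C[N:1]1[N:6](C)[N:4](C(=O)C(F)(F)F)[C:7](C)=[CH:5]1`. The step drawn here, read from left to right, is a 1,3-dipolar cycloaddition of an azimine to an alkyne.

Left partner, atom by atom. N1 carries a methyl group and is drawn with a double bond to N6. N6 carries the second methyl group and the formal plus charge. N4 is joined to N6 by a single bond, and it carries the formal minus charge and the trifluoroacetyl group. The three nitrogens make an open chain, with N6 in the middle. Right partner: propyne, with the methyl group on C7, the terminal hydrogen on C5, and a triple bond between those two carbons.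

Now read across the arrow. Two bonds form, N1-C5 and N4-C7, so the ends of the nitrogen chain meet the two alkyne carbons. The drawn product has a five-membered ring made of N1, N6, N4, C7 and C5. N1-N6 drops to a single bond. C5-C7 drops to a double bond. N6-N4 is drawn single on both sides. The formal charges are gone from the drawn product. N1 and N6 keep their methyl groups, N4 keeps its acyl group, C7 keeps its methyl group and C5 keeps its hydrogen, so every one of these substituents stands on the ring.

Conventions for these notes: barriers are counted from the complex of the two partners; unless something else is named they are given in electronic energy, in the gas phase, at B3LYP-D3(BJ)/def2-SVP. Bond orders are Wiberg bond orders in the IAO basis and charges are IAO charges.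

Where does the transition state lie? The transition state lies at 39% of the stretch of the path in which the bonds change. Judged by how far the bond changes have come, the transition state is early.

At the saddle point the atoms to watch are N1 and C5, then N4 and C7, and the calculation has it that at 39% of the stretch of the path in which the bonds change the electronic energy at B3LYP-D3(BJ)/def2-SVP in the gas phase is 13.6 kcal/mol above the complex of the two partners, with N1-C5 at 2.05 Å (bond order 0.38), N4-C7 at 2.28 Å (0.25).

How high is the climb? It comes out as a 13.6 kcal/mol barrier in electronic energy above the complex of the two partners at B3LYP-D3(BJ)/def2-SVP in the gas phase. Beside it stands a 17.8 kcal/mol barrier in electronic energy above the complex of the two partners at ωB97M-V/def2-TZVP//B3LYP-D3(BJ)/def2-SVP in the gas phase.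

How many stages does the path have? The path has a single stage.

Where does each new bond reach the midpoint of its change? N1-C5 reaches half of its change at 50% of the stretch of the path in which the bonds change. N4-C7 reaches half of its change at 59% of that stretch.

Then come N1-C5 and N4-C7 once more: at 77% of the stretch of the path in which the bonds change the electronic energy at B3LYP-D3(BJ)/def2-SVP in the gas phase is 12.0 kcal/mol below the complex of the two partners, with N1-C5 at 1.57 Å (bond order 0.94), N4-C7 at 1.87 Å (0.69).

At 77% of that stretch the path is not yet at its end: the energy there lies 38.6 kcal/mol above the minimum at the product end of the path. For the step as a whole, the calculation gives a reaction energy of -50.6 kcal/mol in electronic energy between the minima at the two ends of the path at B3LYP-D3(BJ)/def2-SVP in the gas phase.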